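Start with the drawn structure of `[n:3]1[c:7]([NH2:9])[cH:2][nH:5][cH:4]1`. It is a five-membered ring holding two nitrogens, N3 and N5. N5 carries a hydrogen and sits between the two ring carbons C2 and C4, each of which bears one hydrogen. C7 is the ring carbon that bears the amino group N9, and its ring neighbours are N3 on one side and C2 on the other. The amino group therefore stands right beside the carbon it is about to move to.

The product `[N:3](=[C:7]=[CH:2][NH2:9])[CH:4]=[NH:5]` is an open chain. To get there, the amino nitrogen changes places: N9-C7 breaks and N9-C2 forms. The ring opens where C2-N5 breaks. That leaves C7 with double bonds to both N3 and C2, and N5 ends up as the terminal imine nitrogen on C4. The whole change is written `[n:3]1[c:7]([NH2:9])[cH:2][nH:5][cH:4]1>>[N:3](=[C:7]=[CH:2][NH2:9])[CH:4]=[NH:5]`. At the saddle point the reacting atoms form a ring of six atoms.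

Two bonds are lost, a group migrates and a ring is given up, all in the same step. How high is the climb? And how much does the answer move when the same saddle point and minima are scored by another method?

A word on conventions comes before any energy: unless something else is named, an energy here is an electronic energy at B3LYP-D3(BJ)/def2-SVP in the gas phase, and a barrier is counted from the minimum at the reactant end of the path.

For the barrier, the calculation finds that with the saddle point and the minima on both sides kept as optimised at B3LYP-D3(BJ)/def2-SVP, the barrier in electronic energy above the minimum at the reactant end of the path in the gas phase comes to 95.2 kcal/mol at B3LYP/def2-SVP, 93.8 kcal/mol at ωB97M-V/def2-TZVP and 95.1 kcal/mol at B3LYP-D3(BJ)/def2-SVP.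

The cost of the open chain against the ring is the next question. On the geometry's own method the calculation gives a reaction energy of 53.5 kcal/mol in electronic energy between the minima at the two ends of the path at B3LYP-D3(BJ)/def2-SVP in the gas phase. Taking away the dispersion term, it gives a reaction energy of 52.4 kcal/mol in electronic energy between the minima at the two ends of the path at B3LYP/def2-SVP//B3LYP-D3(BJ)/def2-SVP in the gas phase. The third method gives a reaction energy of 52.5 kcal/mol in electronic energy between the minima at the two ends of the path at ωB97M-V/def2-TZVP//B3LYP-D3(BJ)/def2-SVP in the gas phase.

Now the shifts in the barrier, taken against the method that produced the geometries. On the dispersion correction, the calculation finds that at B3LYP-D3(BJ)/def2-SVP, in electronic energy, the D3(BJ) dispersion term moves the barrier, counted from the minimum at the reactant end of the path, by 0.1 kcal/mol, which counts as about the same. On the change of functional and basis set, it finds that going from B3LYP-D3(BJ)/def2-SVP to ωB97M-V/def2-TZVP//B3LYP-D3(BJ)/def2-SVP, in electronic energy in the gas phase, lowers the barrier, counted from the minimum at the reactant end of the path, by 1.3 kcal/mol.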